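`C[C@H:9](Br)[C:3](=[O:4])[CH:6]=[N+:5]=[N-:8]`

C3 is a carbonyl carbon carrying O4. On one side it holds C9, a stereocentre bearing a methyl group and a bromine. On the other side stands C6, which bears one hydrogen and the diazo unit N5-N8.

Which bonds have to change? In the product `C[C@H:9](Br)[CH:6]=[C:3]=[O:4]`, C9 sits on C6 and the two nitrogens have left as `[N:5]#[N:8]`. So C9-C6 forms, while C9-C3 and C6-N5 break, and C3-C6 rises to a double bond.

What should this cost? The forecaster reasoned that losing dinitrogen would be costly. It argued that delocalization into the carbonyl group would stabilize the C6-N5 bond, and that some of this bonding would have to go as C9 began to bridge. The forecaster expected help from electron density flowing out of O4 as the nitrogen departed. It judged that the bromine would weaken the migration slightly, but that a secondary carbon should still bridge well.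

And what should the step release? The forecaster reasoned that the new nitrogen-nitrogen triple bond would more than pay for making the ketene. It thought that the ketene's own cost would trim this gain.

How high is the barrier? For the numbers, unless something else is named, an energy here is an electronic energy at ωB97M-V/def2-TZVP on geometries from B3LYP-D3(BJ)/def2-SVP in the gas phase, and a barrier is counted from the reactant at its lowest located minimum. The saddle point stands at a 35.2 kcal/mol barrier in electronic energy above the reactant at its lowest located minimum at ωB97M-V/def2-TZVP//B3LYP-D3(BJ)/def2-SVP in the gas phase. The blind forecast of 29.0 kcal/mol for the barrier in electronic energy above the reactant at its lowest located minimum at ωB97M-V/def2-TZVP//B3LYP-D3(BJ)/def2-SVP in the gas phase lies 6.2 kcal/mol under the calculated value.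

What happens with other kinds of energy? Zero-point energy is the vibrational energy that a molecule keeps in its lowest state. With this term included, the step faces a 31.6 kcal/mol barrier in electronic energy with zero-point energy above the reactant at its lowest located minimum at ωB97M-V/def2-TZVP//B3LYP-D3(BJ)/def2-SVP in the gas phase. Enthalpy comes next, with a 32.3 kcal/mol barrier in enthalpy above the reactant at its lowest located minimum at ωB97M-V/def2-TZVP//B3LYP-D3(BJ)/def2-SVP in the gas phase. Free energy then brings a 30.3 kcal/mol barrier in free energy (harmonic, 1 atm) above the reactant at its lowest located minimum at ωB97M-V/def2-TZVP//B3LYP-D3(BJ)/def2-SVP in the gas phase. A separate treatment of the low modes brings a 30.7 kcal/mol barrier in free energy (low modes after Grimme, 1 atm) above the reactant at its lowest located minimum at ωB97M-V/def2-TZVP//B3LYP-D3(BJ)/def2-SVP in the gas phase. The other standard state carries a 30.3 kcal/mol barrier in free energy (harmonic, 1 M) above the reactant at its lowest located minimum at ωB97M-V/def2-TZVP//B3LYP-D3(BJ)/def2-SVP in the gas phase and a 30.7 kcal/mol barrier in free energy (low modes after Grimme, 1 M) above the reactant at its lowest located minimum at ωB97M-V/def2-TZVP//B3LYP-D3(BJ)/def2-SVP in the gas phase.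

From where else can the count start? The minimum at the reactant end of the path is a starting point of its own, and from it the climb comes to a 35.2 kcal/mol barrier in electronic energy above the minimum at the reactant end of the path at ωB97M-V/def2-TZVP//B3LYP-D3(BJ)/def2-SVP in the gas phase.

What does the whole step release? The calculation arrives at a reaction energy in electronic energy between the separate, relaxed molecules of the two sides at ωB97M-V/def2-TZVP//B3LYP-D3(BJ)/def2-SVP in the gas phase that comes to -34.3 kcal/mol. The blind forecast of -19.0 kcal/mol for the reaction energy in electronic energy between the separate, relaxed molecules of the two sides at ωB97M-V/def2-TZVP//B3LYP-D3(BJ)/def2-SVP in the gas phase lies 15.3 kcal/mol over the calculated value.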